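Given `[CH2-][N+]#CC` and `C/C=C/CC#N`, which way round does the ring close?

Start by labelling the atoms, as you would on the board. In `C[C:5]#[N+:4][CH2-:8]` you see a chain of four heavy atoms: C8 is a methylene end with a formal negative charge, N4 carries a formal positive charge, and C5 is triply bonded to N4 and carries a methyl group. In `C/[CH:3]=[CH:6]/CC#N` the double bond joins C3 to C6. What hangs on those two carbons? C3 bears a methyl group, and C6 bears a methylene group that ends in the cyano group.

Now ask what must happen. C5 and C8 are the two ends that must bond, and C3 and C6 are the two carbons on offer. Two new carbon-carbon bonds form, and you can pair the atoms in two ways. Path 1 joins C5 to C3 and C8 to C6: `C[C:5]#[N+:4][CH2-:8].C/[CH:3]=[CH:6]/CC#N>>C[C:5]1=[N:4][CH2:8][C@@H:6](CC#N)[C@@H:3]1C`. Path 2 joins C5 to C6 and C8 to C3: `C[C:5]#[N+:4][CH2-:8].C/[CH:3]=[CH:6]/CC#N>>C[C:5]1=[N:4][CH2:8][C@@H:3](C)[C@@H:6]1CC#N`. On either path C3-C6 drops to a single bond.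

What do you get out? Each product has a five-membered ring holding one carbon-nitrogen double bond. The two rings carry the same groups in swapped places. The carbon bonded to C5 is C3, with its methyl group, in `C[C:5]1=[N:4][CH2:8][C@@H:6](CC#N)[C@@H:3]1C`, and C6, with its cyano-ended chain, in `CC1=NC[C@@H](C)[C@@H]1CC#N`.

Two things stay open, then. How far have the new bonds come at each transition state? And how high is each barrier?

Take the bonds, and fix your measure: the bond orders are of Wiberg's kind, in the IAO basis, at B3LYP-D3(BJ)/def2-SVP. Follow path 1 to its saddle point. There, C5-C3 stands at 26% of its change in bond order at the transition state of path 1, and C8-C6 stands at 23% of its change in bond order. Is one of the pair out in front? At the transition state of path 1, C5-C3 and C8-C6 are about equally far along. Now path 2, with the pairing swapped. Here C5-C6 stands at 24% of its change in bond order at the transition state of path 2, and C8-C3 stands at 26% of its change in bond order. And the same question again? C8-C3 and C5-C6 are about equally far along at the transition state of path 2. Where on the road from reactants to product do these saddle points stand? The transition state is early in both paths.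

Both paths set out from the same two molecules. Turn now to the energies: the setting, unless another is named: electronic energy, ωB97M-V/def2-TZVP//B3LYP-D3(BJ)/def2-SVP, the gas phase, with a barrier measured from the separated molecules. How high is each barrier? In the calculation, the barrier in electronic energy above the separated molecules at ωB97M-V/def2-TZVP//B3LYP-D3(BJ)/def2-SVP in the gas phase on path 1, 5.6 kcal/mol, and that on path 2, 5.9 kcal/mol, are about the same. As a gap between the two paths, the barrier in electronic energy above the separated molecules at ωB97M-V/def2-TZVP//B3LYP-D3(BJ)/def2-SVP in the gas phase of path 2 and that of path 1 lie 0.3 kcal/mol apart, which counts as about the same. Back to the question you started with, then: which way round does the ring close? Path 1 and path 2 lie too close to name a winner.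

What else can you lay side by side? The transition states themselves. The two paths are about the same in the mean share of their change in bond order that the two forming bonds have made and the synchronicity, all at the transition state. Now look past the saddle points to the two rings. What energy separates the two sides of each reaction? The reaction energy in electronic energy between the separate, relaxed molecules of the two sides at ωB97M-V/def2-TZVP//B3LYP-D3(BJ)/def2-SVP in the gas phase on path 1, -77.9 kcal/mol, and that on path 2, -77.1 kcal/mol, are about the same. One more pair of barriers remains, from the method that supplied the geometries: the barrier in electronic energy above the separated molecules at B3LYP-D3(BJ)/def2-SVP in the gas phase on path 1, 2.7 kcal/mol, and that on path 2, 3.0 kcal/mol, are about the same.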